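Put yourself in the forecaster's seat. You see the two structures, the bonds that change, the level and the medium, and you see none of the calculation's numbers. Here is the step as drawn: `CC[CH:7]=[N+:4]=[N-:1].c1ccc([C:6]#[CH:5])nc1>>CC[C@H:7]1[N:4]=[N:1][C:6](c2ccccn2)=[CH:5]1`. The step drawn here, read from left to right, is a 1,3-dipolar cycloaddition of a diazo compound to an alkyne. Partner A is `CC[CH:7]=[N+:4]=[N-:1]`, which bears N1, N4 and C7, and partner B is `[CH:5]#[C:6]c1ccccn1`, which bears C5 and C6.

Read the drawing with me. C7 carries the ethyl group and a hydrogen, C6 carries the pyridine ring, and C5 carries a hydrogen. Two bonds form, C7-C5 and N1-C6, and they close a ring of five atoms: C7, N4, N1, C6 and C5. C7-N4 drops to a single bond, and the triple bond C5-C6 is drawn double in the product.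

What would you reason from this? The forecaster reasoned that C7 would be the nucleophilic end of partner A. The ethyl group on C7 should raise the filled frontier orbital of partner A. The pyridine ring on C6 should lower the empty orbital of partner B, and it should put the larger coefficient on the terminal C5. The forecaster concluded that C7 should reach for C5, while N1 should close onto C6. The forecaster thought that the carbon-carbon overlap would dominate, so N1-C6 should stay the longer of the two forming bonds. How far along should the saddle point lie? The forecaster argued that trading two pi bonds for two sigma bonds should release much energy, so the transition state should come early with both forming bonds still long. And how high should the climb be? The forecaster judged that the barrier should lie between those of unactivated alkynes and strongly activated acceptors.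

Now open the calculation. Here the level is ωB97M-V/def2-TZVP//B3LYP-D3(BJ)/def2-SVP in the gas phase, energies are told in electronic energy and a barrier is measured from the separated molecules, save where something else is named. Begin with the frontier orbitals, where the gap from the HOMO of partner B to the LUMO of partner A at B3LYP-D3(BJ)/def2-SVP, 5.7 eV, is larger than the gap from the HOMO of partner A to the LUMO of partner B at B3LYP-D3(BJ)/def2-SVP, 4.2 eV. What does it cost to reach the saddle point? Split the energy into distortion and interaction, and the 13.2 kcal/mol of electronic energy to distort partner A, the 7.3 kcal/mol of electronic energy to distort partner B and the electronic interaction energy of -12.8 kcal/mol between them add up to the barrier of 7.7 kcal/mol in electronic energy above the separated molecules at B3LYP-D3(BJ)/def2-SVP in the gas phase. How high is the barrier across the methods? One set of structures, the saddle point and the minima on both sides as optimised at B3LYP-D3(BJ)/def2-SVP, gives a barrier in electronic energy above the separated molecules in the gas phase of 7.7 kcal/mol at B3LYP-D3(BJ)/def2-SVP, 11.1 kcal/mol at M06-2X/6-311+G(d,p), 6.8 kcal/mol at PBE0-D3(BJ)/def2-SVP, 11.9 kcal/mol at ωB97X-D/6-311+G(d,p) and 11.9 kcal/mol at ωB97M-V/def2-TZVP. The blind forecast of 14.0 kcal/mol for the barrier in electronic energy above the separated molecules at ωB97M-V/def2-TZVP//B3LYP-D3(BJ)/def2-SVP in the gas phase turned out 2.1 kcal/mol too high.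

Now the geometry, and you can take the two forming bonds one at a time. For the carbon end, the product has C7-C5 at 1.49 Å at the product end of the path, and the optimised saddle point has C7-C5 at 2.15 Å at the transition state. The forecast of 2.25 Å for C7-C5 turned out 0.10 Å too long, which counts as a hit. At the nitrogen end, the product has N1-C6 at 1.44 Å at the product end of the path, and the saddle point has N1-C6 at 2.55 Å at the transition state. The forecast of 2.65 Å for N1-C6 turned out 0.10 Å too long, which counts as a hit.

What moves at the saddle point? The structure has a single imaginary frequency of 427i cm-1, and of the stretching of the two forming bonds in the imaginary mode, C7-C5 makes up 75%. Along the path the bonds change in one stage.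

One definition before the final question: by bond order is meant the Wiberg bond order in the IAO basis, by charge the IAO charge, at B3LYP-D3(BJ)/def2-SVP. Between the partners, partner A has given up 0.17 e of charge at the transition state, and partner B has taken up 0.17 e of charge at the transition state. How far have the forming bonds come? In the calculation the saddle point has a bond order of 0.34 for C7-C5 at the transition state and a bond order of 0.17 for N1-C6. C7-C5 has made 32% of its change in bond order, and N1-C6 has made 16% of its change in bond order. On average the two forming bonds stand at 24% of their change in bond order. The blind forecast that the transition state would be early holds: the saddle point is early.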